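`C[N+:8]([B-:9](F)(F)[CH2:7][C:5](C(F)(F)F)=[CH2:1])=[CH2:4]>>C[N:8]([B:9](F)F)[CH2:4][CH2:1][C:5](C(F)(F)F)=[CH2:7]`

`C[N+:8]([B-:9](F)(F)[CH2:7][C:5](c1cccc(C#N)c1)=[CH2:1])=[CH2:4]>>C[N:8]([B:9](F)F)[CH2:4][CH2:1][C:5](c1cccc(C#N)c1)=[CH2:7]`

Read from left to right, both reactions drawn here are of one class: each is a transfer of the allyl group from boron to the imine carbon within the adduct of an allylborane with an imine, over a ring of six, giving an aminoborane.

Same in both: N8 carries a methyl group and a formal plus charge, and it is double-bonded to the methylene carbon C4, the imine carbon. N8 is also bonded to B9, which bears two fluorines and a formal minus charge. B9 holds the allyl chain: C7 is the methylene on boron, C5 the middle carbon, and C1 the terminal methylene, double-bonded to C5. Walking C1, C5, C7, B9, N8, C4 and back to C1 gives the ring of six. In both reactions C1-C4 forms and C7-B9 breaks. C5-C7 rises to a double bond, while C1-C5 and N8-C4 each drop to a single bond.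

The one change is the group on C5. The trifluoromethyl member has a trifluoromethyl group there; the 3-cyanophenyl member has a benzene ring with a cyano group at the meta position. C5 belongs to the ring of six and stands next to C1 and next to C7, so the group sits one atom away from each of the two bonds that form or break.

Both products are aminoboranes. N8 keeps its methyl group and holds C4 and a neutral B9 with its two fluorines. C4 is joined to C1, C1 to C5, and C5 carries the varied group and the new terminal methylene C7.

A gap is called only where it is larger than 1.0 kcal/mol; each structure is the one optimised at B3LYP-D3(BJ)/def2-SVP, whatever the level of its energy; all barriers here are electronic energies in the gas phase; for either member a barrier is the height above the reactant at its lowest located minimum.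

The trifluoromethyl member's barrier stands at 11.2 kcal/mol and the 3-cyanophenyl member's at 4.4 kcal/mol at B3LYP/def2-SVP; between the two lies a gap of 6.8 kcal/mol, the 3-cyanophenyl member being the lower.

At B3LYP-D3(BJ)/def2-SVP one finds a barrier of 9.4 kcal/mol for the trifluoromethyl member and of 4.7 kcal/mol for the 3-cyanophenyl member: the two lie 4.7 kcal/mol apart, and the 3-cyanophenyl member has the lower barrier.

The change from B3LYP/def2-SVP to B3LYP-D3(BJ)/def2-SVP moves the trifluoromethyl member's barrier by -1.8 kcal/mol and the 3-cyanophenyl member's by +0.3 kcal/mol; the 3-cyanophenyl member's barrier less the trifluoromethyl member's makes a gap of -6.8 kcal/mol before the change and of -4.7 kcal/mol after, a move of 2.1 kcal/mol.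

Across 182 counted pairs of 134 reactions in this class, a barrier's move has a median size of 1.4 kcal/mol, a gap's move one of 0.4 kcal/mol, and eight of ten gaps move by no more than 1.5 kcal/mol; where the gap is called at B3LYP/def2-SVP, in 113 pairs, the order holds at B3LYP-D3(BJ)/def2-SVP in 99, turns in none and is too close to call in 14; this pair is one of those counted.

Where a further pair of the class comes in, take the gap at B3LYP/def2-SVP as the estimate of the gap at B3LYP-D3(BJ)/def2-SVP, usually to within 1.5 kcal/mol; against a gap's 0.4 kcal/mol, a barrier's own median move is 1.4 kcal/mol: twice as much or more; what is counted is what the change of level does to a pair's gap, not the error of either level.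

This pair's own move of the gap, 2.1 kcal/mol, lies beyond the 1.5 kcal/mol that covers eight cases of ten; the pair's order holds: the 3-cyanophenyl member has the lower barrier at B3LYP/def2-SVP and at B3LYP-D3(BJ)/def2-SVP.

How often such an estimate holds was counted on some computed cases of the class; for further cases it may hold less often.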